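Reaction to keep in mind: `Fc1cc(F)c2c(c1)n(c(-c1ccc(cc1)-n1cncn1)n2)C[C:8]#[CH:7].[N-:5]=[N+:1]=[N:4]c1ccc(OC)cc1>>[n:5]1[n:1][n:4]([c:8](Cn2c3c(c(F)cc(c3)F)nc2-c2ccc(-n3ncnc3)cc2)[cH:7]1)-c1ccc(OC)cc1`.

The forecaster thought that both new sigma bonds should form in one step, with no metal involved and at unequal rates. The forecaster was given the drawings, the changing bonds, the method and the questions, but no number. It reasoned that the azide would have to bend from nearly linear and that the alkyne would have to bend at both carbons. It thought much of the barrier should be distortion cost, only partly repaid by orbital interaction. The forecaster judged the alkyne to be weakly activated, with no direct conjugation to the benzimidazole nitrogen on its methylene. It assumed that the para-methoxy group would have little net effect on the barrier. So it expected a typical barrier for an unactivated azide and alkyne.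

The forecaster reasoned that the large aromatic partners could stack in the gas phase and stabilise the minimum they form. It thought some of that contact might survive at the transition state, while the substituent on C8 beside the aryl on N4 should add some cost. The forecaster inferred one figure for the barrier from these points.

The forecaster reasoned that C7 meeting the unsubstituted terminal nitrogen N5 would be the unobstructed contact. It expected C7-N5 to be the shorter of the two forming bonds. The forecaster argued that the two substituents would keep C8 and N4 apart, and it expected C8-N4 to be the longer.

Now the calculation. In kind, the step is a cycloaddition of an azide to a terminal alkyne that gives the 1,5-triazole. In the product N4 bears the anisyl ring, C8 bears the methylene group and C7 keeps its hydrogen. Energies and coordinates are those of the neural network potential OrbMol v2. The potential was built to copy ωB97M-V with def2-TZVPD. Geometries and energies both carry a correction from a small network taught on related steps at the potential's target DFT level. Convention for these notes: the measure is gas-phase electronic energy, from the complex of the two partners.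

How high is the step? The computation yields a 23.9 kcal/mol barrier. The blind forecast of 23.0 kcal/mol for the barrier proved 0.9 kcal/mol too low. The product side comes with an energy change of -63.5 kcal/mol, from one end of the path to the other. One conformer and arrangement of the partners was followed, and a lower one is not ruled out.

Next, the transition state itself. GFN2-xTB supplied the Wiberg bond orders and the charges. Among the bonds drawn in the reactants, the saddle point has a bond order of 2.57 for C7-C8 at the saddle, a bond order of 1.44 for N4-N1 and a bond order of 2.07 for N1-N5. The two new bonds show a bond order of 0.31 for C7-N5 and a bond order of 0.23 for C8-N4.

For reference, the product has C7-N5 measuring 1.36 Å at the product end and a C8-N4 distance of 1.36 Å at the end of the path. The optimised saddle point has C7-N5 at 2.07 Å. The guess of 2.05 Å for C7-N5 lay 0.02 Å too short. Across the other new contact, the same structure has C8-N4 at 2.17 Å in the transition structure. The guess of 2.25 Å for C8-N4 lay 0.08 Å too long.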